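Study notes, one ring closure. Start from the drawing: `c1ccc([C:9](=[O:6])[N-:2][N+:1]#[C:5]c2ncco2)cc1>>c1ccc(-[c:9]2[o:6][c:5](-c3ncco3)[n:1][n:2]2)cc1`. On the left, C5 carries the oxazole ring and is drawn triple-bonded to N1. N1 has the formal plus charge and its neighbour N2 the formal minus charge. N2 is bonded to C9, the carbonyl carbon, and C9 carries the phenyl ring and O6. So the chain runs O6, C9, N2, N1, C5, and joining its two ends closes a five-membered ring.

The step drawn here, read from left to right, is a ring closure of an N-acyl nitrile imine to a 1,3,4-oxadiazole.

Reading the drawing: C5-O6 is the new bond, and no bond is drawn as breaking. With the product written in alternating single and double bonds, C9-O6 drops to a single bond, N2-C9 rises to a double bond, and C5-N1 drops to a double bond. The phenyl and oxazole rings stay attached where they are. Open questions for me: how close are O6 and C5 at the saddle point, what is happening along the rest of the chain by then, and what does the closure cost?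

Distance comes up now. The optimised saddle point has a C5-O6 distance of 2.28 Å at the transition state, set against a C5-O6 distance of 1.36 Å at the product end of the path.

Now the bonding itself. The bond orders are of Wiberg's kind, in the IAO basis and the charges are IAO charges, at B3LYP-D3(BJ)/def2-SVP. The calculation has C5-O6 with a bond order of 0.22 at the transition state, and C5-O6 stands at 17% of its change in bond order. Around the chain stand N2-C9 with a bond order of 1.17, C5-N1 with a bond order of 2.13 and C9-O6 with a bond order of 1.62.

What about charge on the two atoms that are joining? C5 has a charge of 0.06 e on C5 at the reactant end of the path, then a charge of 0.13 e on C5 at the transition state. O6 has a charge of -0.46 e on O6 at the reactant end of the path, then a charge of -0.44 e on O6 at the transition state.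

Where on the path does this point lie? The transition state is early. And its shape? The path runs in one stage.

Next, the height of the climb. The level is PBE0-D3(BJ)/def2-TZVP//B3LYP-D3(BJ)/def2-SVP in the gas phase and the energies are given in electronic energy, unless something else is named; a barrier is counted from the minimum at the reactant end of the path. The closure then needs a 6.7 kcal/mol barrier in electronic energy above the minimum at the reactant end of the path at PBE0-D3(BJ)/def2-TZVP//B3LYP-D3(BJ)/def2-SVP in the gas phase.

Does a continuum medium change that? Going from the gas phase to the SMD (solvation model based on density) continuum model of acetonitrile at B3LYP-D3(BJ)/def2-SVP, in electronic energy, moves the barrier, counted from the minimum at the reactant end of the path, by 0.1 kcal/mol, which counts as about the same. For the other medium, going from the gas phase to the SMD (solvation model based on density) continuum model of toluene at B3LYP-D3(BJ)/def2-SVP, in electronic energy, moves the barrier, counted from the minimum at the reactant end of the path, by 0.7 kcal/mol, which counts as about the same.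

Last question, where the step ends: the closed ring lies at a reaction energy in electronic energy between the minima at the two ends of the path at PBE0-D3(BJ)/def2-TZVP//B3LYP-D3(BJ)/def2-SVP in the gas phase that comes to -38.1 kcal/mol.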